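I start with what is drawn. The reactant is `N#CC/[CH:3]=[CH:2]/[CH2:6][O:9][C:4]#[N:8]`. A cyanate group hangs on the methylene carbon C6 through O9. C6 is bonded to C2, and C2 is doubly bonded to C3. C3 carries a methylene group that ends in a cyano group. That second cyano group is a spectator. The product is `N#CC[C@@H:3]([CH:2]=[CH2:6])[N:8]=[C:4]=[O:9]`. There the nitrogen N8 is attached to C3, and C6 has become the end of a vinyl group.

Now the bonds. N8-C3 forms. O9-C6 breaks. C2-C3 drops to a single bond. C6-C2 rises to a double bond. C4-O9 rises to a double bond, and the triple bond N8-C4 is drawn double in the product. I count the reacting atoms: C3, C2, C6, O9, C4, N8. They make a ring of six atoms at the transition state.

What would one expect from the structures alone? The forecaster reasoned that the electron shifts around this ring are cyclic and coupled, so it expected no intermediate and a single stage. The forecaster judged the isocyanate linkage to be the more stable one, so the product should lie below the reactant. From that it expected an early transition state. The forecaster thought that the cyanate fragment could tolerate negative charge and the allyl fragment positive charge. It therefore expected the breaking of O9-C6 to run ahead of the making of N8-C3. For the height, the forecaster argued that compounds of this kind should rearrange under mild conditions. The forecaster thought the cyanomethyl group on C3 would add something to the barrier.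

Now I walk the path. I need conventions before anything else. For what follows, energies are given in electronic energy at B3LYP-D3(BJ)/def2-SVP in the gas phase, unless something else is named, and a barrier is counted from the minimum at the reactant end of the path. Also, by bond order is meant the Wiberg bond order in the IAO basis, by charge the IAO charge.

I look at the two bonds that are made and broken, at the start of the stretch. 2% into the stretch of the path in which the bonds change, the electronic energy at B3LYP-D3(BJ)/def2-SVP in the gas phase stands at 6.5 kcal/mol above the minimum at the reactant end of the path; N8-C3 is 2.71 Å long (bond order 0.02), O9-C6 is 1.54 Å long (0.78).

Next I want the top of the climb. Where do the same two bonds stand there? 33% into that stretch the energy stands at 13.7 kcal/mol; N8-C3 is 2.41 Å long (bond order 0.18), O9-C6 is 2.01 Å long (0.36). I commit to this as the saddle point: the transition state comes at 33% of the stretch of the path in which the bonds change.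

Which of the two bonds has come further at that place? The calculation says that at the transition state, O9-C6 is further along than N8-C3. On the sequence along the whole path, the blind forecast that O9-C6 would change before N8-C3 along the path holds: along the path N8-C3 lags behind O9-C6.

Where the saddle point lies is the next thing to settle. The forecast that the transition state would be early holds: judged by how far the bond changes have come, the transition state is early.

And the profile as a whole? For its shape, the forecast that the path would run in one stage holds: the path has a single stage.

That leaves the height. The path's own top gives a barrier of 13.7 kcal/mol in electronic energy above the minimum at the reactant end of the path at B3LYP-D3(BJ)/def2-SVP in the gas phase. On the same geometries the second level gives a barrier of 18.1 kcal/mol in electronic energy above the minimum at the reactant end of the path at ωB97M-V/def2-TZVP//B3LYP-D3(BJ)/def2-SVP in the gas phase. Regarding the number itself, the blind forecast of 18.0 kcal/mol for the barrier in electronic energy above the minimum at the reactant end of the path at B3LYP-D3(BJ)/def2-SVP in the gas phase came out 4.3 kcal/mol too high.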